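`C/[N:1]=[N+:9](\C)[N-:3]C.C[C:5]#[C:6]Br>>C[N:1]1[N:9](C)[N:3](C)[C:6](Br)=[C:5]1C`

`COC(=O)[N-:3]/[N+:9](C)=[N:1]/C.C[C:5]#[C:6]Br>>COC(=O)[N:3]1[N:9](C)[N:1](C)[C:5](C)=[C:6]1Br`

The pair shown is made of two reactions of a single class: from left to right as drawn, a 1,3-dipolar cycloaddition of an azimine to an alkyne each time.

The methyl member and the methoxycarbonyl member differ at one place: N3 carries a methyl group in the methyl member and a methoxycarbonyl group in the methoxycarbonyl member. On the left-hand side of each reaction stand two molecules. One is an open chain of three nitrogens, N1, N9 and N3, with a methyl group on N1, a methyl group on N9 and the varied group on N3; N9 bears a positive formal charge and N3 a negative one. The other is the alkyne, with a methyl group on C5 and bromine on C6. On the right-hand side of each stands one molecule, a five-membered ring of N1, N9, N3, C6 and C5, with no formal charges. Two bonds are new in it, N1-C5 and N3-C6. N1-N9 drops to a single bond. C5-C6 is a triple bond on the left-hand side and a double bond on the right-hand side. The varied group sits directly on N3, an atom that gains a bond, on both sides. In the methoxycarbonyl member its carbonyl carbon is the atom bonded to N3, and the methoxy part lies further off. In the ring, N3 stands between N9 and C6, which bears the bromine.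

Only the level changes; the reaction energies stay electronic and in the gas phase; a reaction energy is, for both members, the difference between the separate, relaxed molecules of the two sides, left-hand side subtracted from right-hand side; reactants and products keep the structures optimised at B3LYP-D3(BJ)/def2-SVP, at whichever level their energy is computed; lower means further towards the negative; at 1.0 kcal/mol or less apart, two reaction energies are too close to call.

At B3LYP-D3(BJ)/def2-SVP the methyl member shows a reaction energy of -57.9 kcal/mol, the methoxycarbonyl member one of -64.7 kcal/mol; the difference comes to 6.8 kcal/mol, and the lower value belongs to the methoxycarbonyl member.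

At ωB97M-V/def2-TZVP, -58.4 kcal/mol is computed as the reaction energy of the methyl member, -64.5 kcal/mol as that of the methoxycarbonyl member; the methoxycarbonyl member's reaction energy is the lower of the two, by 6.1 kcal/mol.

The difference, the methoxycarbonyl member's reaction energy less the methyl member's, is itself a reaction energy: that of a formal exchange, the methoxycarbonyl member's reaction run forwards and the methyl member's run backwards.

Between B3LYP-D3(BJ)/def2-SVP and ωB97M-V/def2-TZVP the shifts in reaction energy are -0.5 kcal/mol for the methyl member, +0.2 kcal/mol for the methoxycarbonyl member; the difference between the two changes by 0.7 kcal/mol, from -6.8 kcal/mol to -6.1 kcal/mol.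

For this class the count runs over 570 pairs, which draw on 377 reactions: the median sizes are 1.6 kcal/mol for the shift of a reaction energy and 1.1 kcal/mol for the change of a difference; in eight pairs out of ten the change stays at 2.0 kcal/mol or less; a lower member can be named at B3LYP-D3(BJ)/def2-SVP in 447 pairs: at ωB97M-V/def2-TZVP the same member is lower in 417, the other in 1, and the call is too close in 29; this pair was itself counted.

If the pair is a new one of this class, estimate the difference at ωB97M-V/def2-TZVP by the one at B3LYP-D3(BJ)/def2-SVP; eight times out of ten the two lie within 2.0 kcal/mol; in 417 of the 447 ranked pairs the lower member stays the same; one reaction energy alone shifts by 1.6 kcal/mol in the median, more than the 1.1 kcal/mol of a difference but short of double; what is measured is the change of level, not the error of either level.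

This pair: a change of 0.7 kcal/mol in the difference, within the 2.0 kcal/mol that covers eight pairs in ten; and the methoxycarbonyl member keeps the lower reaction energy from B3LYP-D3(BJ)/def2-SVP to ωB97M-V/def2-TZVP.

How often such an estimate holds was counted on some computed cases of the class; for further cases it may hold less often.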